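The job list, bonds to make and bonds to cut back, reads straight off the drawn reaction, atom labels included: `C[C:4](C)=[S+:1][O-:8].c1ccc([C:5]#[CH:3])nc1>>C[C:4]1(C)[S:1][O:8][CH:3]=[C:5]1c1ccccn1`. As drawn, from left to right, this step is a 1,3-dipolar cycloaddition of a sulfine (a thiocarbonyl oxide) to an alkyne.

Two bonds form, C4-C5 and O8-C3, and no bond is lost outright. C4-S1 is drawn as a double bond in the sulfine and drops to a single bond. C5-C3 is the triple bond of the alkyne, and it ends up as a double bond. S1-O8 is drawn single on both sides of the arrow.

Take the sulfine on its own. S1 stands in the middle and carries a formal plus charge, with O8 on one side carrying a formal minus charge and C4 on the other. C4 carries two methyl groups and has no hydrogen. C4, S1 and O8 make a three-atom unit, and its two ends, C4 and O8, take up the new bonds.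

The other partner is a terminal alkyne. C3 is the end carbon and bears one hydrogen. C5 bears a pyridine ring, joined through the ring carbon next to the ring nitrogen. The pairing as drawn is specific: the methyl-bearing C4 goes to the ring-bearing C5, and O8 goes to the hydrogen-bearing C3.

What comes out is a neutral ring of five atoms, closed by the two new bonds, with the formal charges gone. C4 now has four single bonds, to its two methyl groups, S1 and C5. C3 keeps its hydrogen and now bears O8, and C5 keeps the pyridine ring.

Geometries from B3LYP-D3(BJ)/def2-SVP; on them electronic energies in the gas phase, barriers from the separated molecules. This step's barrier is 9.2 kcal/mol at B3LYP-D3(BJ)/def2-SVP and 18.6 kcal/mol at B3LYP-D3(BJ)/def2-TZVP: it moves by +9.4 kcal/mol. Among the 511 steps of its class computed alike the median move is +8.2 kcal/mol; between +6.9 kcal/mol and +9.8 kcal/mol lie eight of ten: this step lies inside that span. A next step of this class computed alike: its barrier at B3LYP-D3(BJ)/def2-SVP plus the class's median, give or take 1.6 kcal/mol, is what to expect at B3LYP-D3(BJ)/def2-TZVP: it held in eight of ten or more of these steps. On this step itself 9.2 kcal/mol with the median added gives 17.4 kcal/mol, 1.2 kcal/mol from the 18.6 kcal/mol at B3LYP-D3(BJ)/def2-TZVP: within that allowance.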